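`CC(C)c1ccccc1Sc1ccc(/C=[CH:6]/[C:5](=O)[N:7]2[CH2:2][C@H:9]([C:4](=O)O)[CH2:3][CH2:1][CH2:8]2)cc1[N+](=O)[O-]`

Every bond stays in place through this step, and the stereocentre at C9 and the alkene at C6 keep their arrangement on both sides of it. The acyl carbon C5 remains attached to N7, the carboxylic acid carbon C4 remains attached to C9, and the aryl sulfide at the far end of the cinnamoyl arm keeps its nitro group and its isopropyl-bearing benzene ring. `CC(C)c1ccccc1Sc1ccc(/C=[CH:6]/[C:5](=O)[N:7]2[CH2:2][C@H:9]([C:4](=O)O)[CH2:3][CH2:1][CH2:8]2)cc1[N+](=O)[O-]` The moving part, C8-C1-C3-C9-C2-N7, is the whole saturated ring. OrbMol v2 (a neural network potential) produced the geometries and energies. Within that ring, C2 stands between N7 and C9, C8 is the other ring neighbour of N7, and C1 and C3 complete the far side. The step is a piperidine ring passing out of its chair. In the chair, C4 on C9 is equatorial.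

The forecast began from the all-carbon ring as a reference and treated N7 as almost trigonal, flattened by conjugation with the C5 carbonyl. It reasoned that the partly planar segment at N7 removed some torsional strain and let the transition state place its flat portion there, which argued for a slightly reduced barrier. Against that, it weighed the resistance of the partial double bond C5-N7 to twisting, and it judged that the strain between the acyl group and the hydrogens on C2 and C8 changed little along the path. The cinnamoyl arm and the aryl sulfide were set aside as remote spectators. The acid on C9 was pictured moving from an equatorial to a roughly isoclinal position in the twist-boat, with mild extra crowding. The forecaster also allowed that, in the gas phase, the twisted ring might bring the acid hydrogen towards the oxygen on C5, a hydrogen bond that helped the end form more than the barrier. On these grounds the forecast settled on a barrier a little under the reference and an end form somewhat above the start.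

The two minima are a chair and a boat-like form. The angle sum at N7 moves from about 355° through 360° in the transition state to about 360°. The twist about C5-N7 (zero when flat) measures about 0° at the transition state. The potential approximates ωB97M-V with def2-TZVPD. All the energies below belong to that single surface and to this one path. Barriers start from the starting minimum, in gas-phase electronic energy, unless said otherwise. The path from the chair contains a climb of 7.4 kcal/mol in electronic energy to the saddle point. The path began from a single starting conformer. Thermal corrections at the transition state give a free energy barrier of 7.4 kcal/mol at 298 K (low modes after Grimme). The second minimum sits 4.6 kcal/mol above the first in electronic energy. The free energy of the step at 298 K comes to 4.3 kcal/mol. The boat-like form sits behind a barrier of 2.8 kcal/mol in electronic energy for the way back. Set beside the calculation, the forecast reads as follows. For the barrier in electronic energy the forecast came to 10.3 kcal/mol, 2.9 kcal/mol too high. The guess for the end minus the start in electronic energy, 4.2 kcal/mol, came out 0.4 kcal/mol too low. Other ways out of this chair, and the other chair, were not computed.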